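`C=C(COC(C)=O)/[CH:5]=[CH:1]\[CH:3]=[CH:7]/[CH3:6]`

C6 is a methyl carbon at one end of the reacting chain, and it carries the hydrogen H6. It is bonded to C7, one carbon of the C7-C3 double bond. The chain continues through C1 to C5, which stands in the C1-C5 double bond. C5 also carries an alkene carbon that bears a terminal methylene and a methylene linked to the ester group. The reaction as drawn is `C=C(COC(C)=O)/[CH:5]=[CH:1]\[CH:3]=[CH:7]/[CH3:6]>>C=C(COC(C)=O)[CH2:5]/[CH:1]=[CH:3]\[CH:7]=[CH2:6]`. The step drawn here, read from left to right, is a [1,5]-sigmatropic hydrogen shift. Comparing the two sides, the H6-C6 bond breaks and the H6-C5 bond forms. C7-C3 and C1-C5 drop to single bonds, while C6-C7 and C3-C1 rise to double bonds.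

The forecaster expected a barrier set by a carbon-hydrogen bond partly broken in a cyclic array. The conjugation of the reactant should raise that barrier slightly, since the reactant alone would enjoy it. The reaction should be mildly uphill, since the product would lose that conjugation at C5 and would trade an internal double bond for a terminal one.

The next question is the height of the climb. Unless something else is named, an energy here is an electronic energy at ωB97M-V/def2-TZVP on geometries from B3LYP-D3(BJ)/def2-SVP in the gas phase and a barrier is counted from the reactant at its lowest located minimum. The saddle point stands at a barrier of 38.7 kcal/mol at ωB97M-V/def2-TZVP//B3LYP-D3(BJ)/def2-SVP in the gas phase, in electronic energy, above the reactant at its lowest located minimum. The blind forecast of 35.0 kcal/mol for the barrier in electronic energy above the reactant at its lowest located minimum at ωB97M-V/def2-TZVP//B3LYP-D3(BJ)/def2-SVP in the gas phase turned out 3.7 kcal/mol too low.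

Zero-point energy enters next, with a barrier of 35.3 kcal/mol at ωB97M-V/def2-TZVP//B3LYP-D3(BJ)/def2-SVP in the gas phase, in electronic energy with zero-point energy, above the reactant at its lowest located minimum. Thermal terms then give a barrier of 34.6 kcal/mol at ωB97M-V/def2-TZVP//B3LYP-D3(BJ)/def2-SVP in the gas phase, in enthalpy, above the reactant at its lowest located minimum. Entropy brings the step to a barrier of 36.5 kcal/mol at ωB97M-V/def2-TZVP//B3LYP-D3(BJ)/def2-SVP in the gas phase, in free energy (harmonic, 1 atm), above the reactant at its lowest located minimum. Treating the low modes after Grimme gives a barrier of 36.4 kcal/mol at ωB97M-V/def2-TZVP//B3LYP-D3(BJ)/def2-SVP in the gas phase, in free energy (low modes after Grimme, 1 atm), above the reactant at its lowest located minimum. The standard state of a free energy for dissolved species is the reference concentration at which each species is counted. The molar reference gives a barrier of 36.5 kcal/mol at ωB97M-V/def2-TZVP//B3LYP-D3(BJ)/def2-SVP in the gas phase, in free energy (harmonic, 1 M), above the reactant at its lowest located minimum. With the low modes treated after Grimme, the same reference gives a barrier of 36.4 kcal/mol at ωB97M-V/def2-TZVP//B3LYP-D3(BJ)/def2-SVP in the gas phase, in free energy (low modes after Grimme, 1 M), above the reactant at its lowest located minimum.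

The geometries can also stay fixed while the level of theory varies: one set of structures, the saddle point and the minima on both sides as optimised at B3LYP-D3(BJ)/def2-SVP, gives a barrier in electronic energy above the reactant at its lowest located minimum in the gas phase of 37.5 kcal/mol at B3LYP-D3(BJ)/def2-SVP, 39.1 kcal/mol at B3LYP-D3(BJ)/6-31G(d), 35.3 kcal/mol at PBE0-D3(BJ)/def2-SVP, 39.1 kcal/mol at ωB97X-D/def2-TZVP and 38.7 kcal/mol at ωB97M-V/def2-TZVP. Three of these levels can be read against the geometry's own. Taken singly, set against B3LYP-D3(BJ)/def2-SVP, B3LYP-D3(BJ)/6-31G(d)//B3LYP-D3(BJ)/def2-SVP raises the barrier, counted from the reactant at its lowest located minimum, by 1.6 kcal/mol; both barriers are in electronic energy in the gas phase. Next, set against B3LYP-D3(BJ)/def2-SVP, ωB97X-D/def2-TZVP//B3LYP-D3(BJ)/def2-SVP raises the barrier, counted from the reactant at its lowest located minimum, by 1.6 kcal/mol; both barriers are in electronic energy in the gas phase. In the opposite direction, set against B3LYP-D3(BJ)/def2-SVP, PBE0-D3(BJ)/def2-SVP//B3LYP-D3(BJ)/def2-SVP lowers the barrier, counted from the reactant at its lowest located minimum, by 2.2 kcal/mol; both barriers are in electronic energy in the gas phase.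

The step carries a reaction energy of 1.4 kcal/mol at ωB97M-V/def2-TZVP//B3LYP-D3(BJ)/def2-SVP in the gas phase, in electronic energy, between the minima at the two ends of the path. The path shows a reaction energy of 3.0 kcal/mol at B3LYP-D3(BJ)/def2-SVP in the gas phase, in electronic energy, between the minima at the two ends of the path. The calculation also reports a reaction energy of 0.3 kcal/mol at ωB97M-V/def2-TZVP//B3LYP-D3(BJ)/def2-SVP in the gas phase, in electronic energy, between the reactant and the product, each at its lowest located minimum. The blind forecast of 3.0 kcal/mol for the reaction energy in electronic energy between the reactant and the product, each at its lowest located minimum at ωB97M-V/def2-TZVP//B3LYP-D3(BJ)/def2-SVP in the gas phase turned out 2.7 kcal/mol too high.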